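The forecaster saw the two sides of one step, the bonds that change, the level and the medium, and it saw no number of the calculation. The step as drawn is `COc1ccc([C:6]2=[CH:9][C@H:1](C)[N:5]=[N:4][CH2:3]2)cc1>>COc1ccc([C:6](/[CH:9]=[CH:1]\C)=[CH2:3])cc1.[N:5]#[N:4]`. The step drawn here, read from left to right, is a retro-Diels-Alder loss of dinitrogen from a 3,6-dihydropyridazine to a diene. Read from the structures, the six-membered ring runs through C6, C9, C1, N5, N4 and C3, with one double bond between C6 and C9 and another between N4 and N5. C1 carries a methyl group, C3 is a methylene, and C6 carries the para-methoxyphenyl group. Both carbons that hold the nitrogen unit are joined to the carbon-carbon double bond: C1 to C9, and C3 to C6. The two bonds that break are C1-N5 and C3-N4. On the right-hand side, C1-C9 rises to a double bond, C6-C3 rises to a double bond, C9-C6 drops to a single bond, and N4-N5 rises to the triple bond of dinitrogen. What stays behind is an open chain with a terminal methylene on C6, and the aryl ring remains on that same carbon.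

From these structures the forecaster reasoned toward three things. It reasoned that dinitrogen and a diene conjugated with the aryl ring would make a product far below the reactant. It concluded that the transition state would therefore be early. Each breaking bond was expected to stretch only moderately beyond a normal single bond. It reasoned that the methyl group on C1 should help that carbon carry partial positive or radical character as its bond to nitrogen loosened. C1-N5 was therefore expected to be the longer of the two breaking bonds at the transition state. For the barrier, the forecaster argued that the stability of departing dinitrogen should keep it below that of a ring cleavage yielding two hydrocarbons.

How far have the two bonds stretched at the top of the path? In the calculation, the ring begins with C1-N5 at 1.50 Å at the reactant end of the path. The path then reaches C1-N5 at 1.89 Å at the transition state. The forecast of 2.22 Å for C1-N5 was 0.33 Å too long. For the other breaking bond, the computed path starts from C3-N4 at 1.49 Å at the reactant end of the path. It goes on to C3-N4 at 1.83 Å at the transition state. The forecast of 2.05 Å for C3-N4 was 0.22 Å too long.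

Lengths alone leave open how much of each bond remains, and the electronic description comes next. The charges are IAO charges and the bond orders are of Wiberg's kind, in the IAO basis, at B3LYP-D3(BJ)/def2-SVP. The two breaking bonds carry a bond order of 0.53 for C1-N5 at the transition state and a bond order of 0.59 for C3-N4. The bonds of the emerging diene and dinitrogen carry a bond order of 1.29 for C1-C9, a bond order of 1.25 for C6-C3 and a bond order of 2.37 for N4-N5. The double bond of the drawn ring stands at a bond order of 1.51 for C9-C6. In terms of progress, C1-N5 has made 44% of its change in bond order, while C3-N4 has made 40% of its change in bond order. On average the two breaking bonds stand at 42% of their change in bond order. On the position of this point along the path, the blind forecast that the transition state would be early does not hold: the transition state is central. At the transition state, C1-N5 and C3-N4 are about equally far along. The path has a single stage.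

What remains is the energy of the step. Unless something else is named, an energy here is a free energy (low modes after Grimme, 1 atm) at PBE0-D3(BJ)/def2-TZVP on geometries from B3LYP-D3(BJ)/def2-SVP in the gas phase, and a barrier is counted from the reactant at its lowest located minimum. For the whole step, the calculation arrives at a reaction energy of -39.1 kcal/mol in free energy (low modes after Grimme, 1 atm) between the separate, relaxed molecules of the two sides at PBE0-D3(BJ)/def2-TZVP//B3LYP-D3(BJ)/def2-SVP in the gas phase. The climb itself comes out as a 15.6 kcal/mol barrier in free energy (low modes after Grimme, 1 atm) above the reactant at its lowest located minimum at PBE0-D3(BJ)/def2-TZVP//B3LYP-D3(BJ)/def2-SVP in the gas phase. The blind forecast of 27.0 kcal/mol for the barrier in free energy (low modes after Grimme, 1 atm) above the reactant at its lowest located minimum at PBE0-D3(BJ)/def2-TZVP//B3LYP-D3(BJ)/def2-SVP in the gas phase was 11.4 kcal/mol too high. For steps of this kind the more reliable ωB97M-V/def2-TZVP puts the reaction energy about 9 kcal/mol lower than PBE0-D3(BJ)/def2-TZVP does, which would make it about -48 kcal/mol in free energy for this step.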